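`C[Si](C)(C)[C:5]#[N+:2][O-:9].COC(=O)[C:8]#[C:4]C(F)(F)F`

Five atoms carry all the change at the saddle point: C5, N2 and O9 of one molecule, C8 and C4 of the other, and the reacting atoms form a ring of five there. What are these molecules? One is `C[Si](C)(C)[C:5]#[N+:2][O-:9]`. In it C5 bears a trimethylsilyl group, N2 carries the formal positive charge and O9 the formal negative one. The other is `COC(=O)[C:8]#[C:4]C(F)(F)F`, an alkyne in which C8 bears the methyl ester group and C4 the trifluoromethyl group.

What has to happen? C5-C4 forms and O9-C8 forms. These two new bonds join the ends of one molecule to the two alkyne carbons, so a ring closes. The outcome is `COC(=O)[c:8]1[o:9][n:2][c:5]([Si](C)(C)C)[c:4]1C(F)(F)F`, where the ester carbon C8 is bonded to O9 and the trifluoromethyl carbon C4 is bonded to the silyl carbon C5.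

A sceptic then asks: how high is the barrier, and how far does the answer depend on the level named beside it? Nothing can be said until the convention is fixed. For all that comes next, the level is B3LYP-D3(BJ)/def2-SVP in the gas phase and the energies are given in electronic energy, unless something else is named; a barrier is counted from the separated molecules. All structures were optimised at that level; each other level is a single point on them.

How high is the barrier at the geometry's own level? The saddle point stands at a barrier in electronic energy above the separated molecules at B3LYP-D3(BJ)/def2-SVP in the gas phase that comes to 7.8 kcal/mol. And what does the ring closure give back? Here the calculation finds a -74.3 kcal/mol reaction energy in electronic energy between the separate, relaxed molecules of the two sides at B3LYP-D3(BJ)/def2-SVP in the gas phase.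

What does a second basis set with the same functional name say? It yields a barrier in electronic energy above the separated molecules at B3LYP-D3(BJ)/def2-TZVP//B3LYP-D3(BJ)/def2-SVP in the gas phase that comes to 12.6 kcal/mol. As for the difference, set against B3LYP-D3(BJ)/def2-SVP, B3LYP-D3(BJ)/def2-TZVP//B3LYP-D3(BJ)/def2-SVP raises the barrier, counted from the separated molecules, by 4.8 kcal/mol, both in electronic energy in the gas phase. The reaction energy there is a -65.5 kcal/mol reaction energy in electronic energy between the separate, relaxed molecules of the two sides at B3LYP-D3(BJ)/def2-TZVP//B3LYP-D3(BJ)/def2-SVP in the gas phase.

Next comes a level that keeps the basis set of the geometry. For it, set against B3LYP-D3(BJ)/def2-SVP, PBE0-D3(BJ)/def2-SVP//B3LYP-D3(BJ)/def2-SVP moves the barrier, counted from the separated molecules, by 0.3 kcal/mol, which counts as about the same, both in electronic energy in the gas phase.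

Two levels remain, and they share a functional name. What do they make of the same saddle point? One of them returns a barrier in electronic energy above the separated molecules at M06-2X/6-31G(d)//B3LYP-D3(BJ)/def2-SVP in the gas phase that comes to 11.1 kcal/mol. In terms of the shift, set against B3LYP-D3(BJ)/def2-SVP, M06-2X/6-31G(d)//B3LYP-D3(BJ)/def2-SVP raises the barrier, counted from the separated molecules, by 3.3 kcal/mol, both in electronic energy in the gas phase. The other returns a barrier in electronic energy above the separated molecules at M06-2X/6-311+G(d,p)//B3LYP-D3(BJ)/def2-SVP in the gas phase that comes to 13.1 kcal/mol. How does that stand beside the starting value? Set against B3LYP-D3(BJ)/def2-SVP, M06-2X/6-311+G(d,p)//B3LYP-D3(BJ)/def2-SVP raises the barrier, counted from the separated molecules, by 5.3 kcal/mol, both in electronic energy in the gas phase.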